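`C=[C-:2][N:6](N=[NH2+])[CH3:8]`

Student: In this rearrangement, what does the methyl group actually do on its way from nitrogen to carbon?

Tutor: Begin with the bonds. C8-C2 forms and C8-N6 breaks, and these two are the whole list. Now look at the starting structure, `C=[C-:2][N:6](N=[NH2+])[CH3:8]`. C8 is the methyl carbon, and it is bonded to N6. N6 carries two further neighbours: the chain of two nitrogens that ends in a positively charged terminal nitrogen, and C2. C2 is drawn with a negative formal charge and is doubly bonded to a terminal methylene carbon. In the product, `C=[C:2](/[N:6]=N/N)[CH3:8]`, the methyl group stands on C2, no formal charges are drawn, and N6 is doubly bonded to the next nitrogen of the chain, whose double bond to the terminal nitrogen has dropped to a single bond.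

C2 and N6 are direct neighbours, so the methyl carbon moves from one atom to the atom beside it. While it does so, C8, N6 and C2 are the reacting atoms, and they form a ring of three atoms at the transition state.

That leaves several things open which the drawings alone do not tell. How high is the barrier for such a shift? Where on the path does the transition state lie? How far has each of the two bonds come there? And does the path run in a single sweep, or does it pause somewhere?

To follow the methyl group we need conventions. For the bonds, by bond order is meant the Wiberg bond order in the IAO basis. For the energies, energies are given in electronic energy at B3LYP-D3(BJ)/def2-SVP in the gas phase, unless something else is named, and a barrier is counted from the minimum at the reactant end of the path.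

Now walk along the path from the reactant end, and keep your eye on the methyl carbon and its two partners. At a point on the climb, 23% into the stretch of the path in which the bonds change, the electronic energy at B3LYP-D3(BJ)/def2-SVP in the gas phase stands at 29.1 kcal/mol above the minimum at the reactant end of the path; C8-C2 is 2.23 Å long (bond order 0.10), C8-N6 is 1.74 Å long (0.73).

Next comes the top of the climb. The calculation finds that the transition state comes at 45% of the stretch of the path in which the bonds change. For the height, the calculation gives a barrier of 39.7 kcal/mol in electronic energy above the minimum at the reactant end of the path at B3LYP-D3(BJ)/def2-SVP in the gas phase. An energy evaluated on the same geometries gives a barrier of 39.4 kcal/mol in electronic energy above the minimum at the reactant end of the path at ωB97M-V/def2-TZVP//B3LYP-D3(BJ)/def2-SVP in the gas phase.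

How do the two bonds stand relative to each other at that top? The calculation finds that C8-N6 is further along than C8-C2 at the transition state. As for the character of the saddle point, judged by how far the bond changes have come, the transition state is central.

You also asked, in effect, whether the methyl group rests anywhere between nitrogen and carbon. On that question, the path runs in one stage.

Finally, look at the far side, where the methyl carbon is settling onto its new partner. Check again both distances and both bond orders, and the energy counted from the same starting minimum: 97% into the stretch of the path in which the bonds change, the electronic energy at B3LYP-D3(BJ)/def2-SVP in the gas phase stands at -10.6 kcal/mol above the minimum at the reactant end of the path; C8-C2 is 1.76 Å long (bond order 0.92), C8-N6 is 2.21 Å long (0.03).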